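I begin where the forecaster began. It could see two structures, the bonds that change, the level and the medium. It could see no number from the calculation. I read the same drawing: `CC(=O)O[C:2]([CH:1]=[CH2:4])=[CH2:7].C[C:9](C(=O)C(F)(F)F)=[CH2:5]>>CC(=O)O[C:2]1=[CH:1][CH2:4][C@:9](C)(C(=O)C(F)(F)F)[CH2:5][CH2:7]1`. As drawn, from left to right, this step is a Diels-Alder reaction. Partner A is `[CH2:4]=[CH:1][C:2](=[CH2:7])OC(C)=O`, which bears C1, C2, C4 and C7, and partner B is `[CH2:5]=[C:9](C)C(=O)C(F)(F)F`, which bears C5 and C9.

I go through the atoms one at a time. In partner A, C2 carries the acetoxy group and sits between C1 and C7. C1 is double-bonded to C4, and C2 is double-bonded to C7, so the two ends of this chain are C4 and C7. In partner B, C9 carries a methyl group and the trifluoroacetyl group, and C5 is the bare methylene end. Two bonds form: C4-C9 and C7-C5. C1-C2 rises to a double bond. Each of C4-C1, C2-C7 and C9-C5 drops to a single bond. The product holds a six-membered ring, and C9 stands in it as a quaternary carbon. I commit to that reading and move on.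

The forecaster reasoned that the trifluoroacetyl group would draw electrons strongly from the alkene and make C5 the most electrophilic carbon. It reasoned that C7-C5 should therefore form first and further. The forecaster expected C4-C9 to trail at the carbon turning quaternary. That would give a short C7-C5 and a clearly longer C4-C9. The forecaster thought the ketone should help the barrier. It thought the quaternary centre forming at C9 should add to it. The forecaster concluded that one bond running ahead of the other would still leave the transition state central.

Now the calculation. I want three things from it: the height of the barrier, the lengths of the two new bonds, and the place of the transition state along the path. Here the level is ωB97M-V/def2-TZVP//B3LYP-D3(BJ)/def2-SVP in the gas phase, energies are told in electronic energy and a barrier is measured from the separated molecules, save where something else is named. The transition state computed for this step is the exo one. I take the two ends of the path next. Between them the calculation gives a -46.7 kcal/mol reaction energy between the separate, relaxed molecules of the two sides, in electronic energy at ωB97M-V/def2-TZVP//B3LYP-D3(BJ)/def2-SVP in the gas phase. Then I go to the summit. One set of structures, the saddle point and the minima on both sides as optimised at B3LYP-D3(BJ)/def2-SVP, gives a barrier in electronic energy above the separated molecules in the gas phase of 6.3 kcal/mol at B3LYP-D3(BJ)/def2-SVP, 16.5 kcal/mol at B3LYP/6-31G(d), 11.0 kcal/mol at B3LYP-D3(BJ)/def2-TZVP, 11.8 kcal/mol at M06-2X/6-311+G(d,p) and 14.4 kcal/mol at ωB97M-V/def2-TZVP. The blind forecast of 18.0 kcal/mol for the barrier in electronic energy above the separated molecules at ωB97M-V/def2-TZVP//B3LYP-D3(BJ)/def2-SVP in the gas phase turned out 3.6 kcal/mol too high.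

How is the first of those barriers composed? The 16.9 kcal/mol of electronic energy to distort partner A, the 12.7 kcal/mol of electronic energy to distort partner B and the electronic interaction energy of -23.3 kcal/mol between them add up to the barrier of 6.3 kcal/mol in electronic energy above the separated molecules at B3LYP-D3(BJ)/def2-SVP in the gas phase. The electronic distortion energy of partner B at B3LYP-D3(BJ)/def2-SVP in the gas phase, 12.7 kcal/mol, is smaller than that of partner A, 16.9 kcal/mol. I look at the orbitals next. Partner A offers the HOMO of partner A at -6.5 eV at B3LYP-D3(BJ)/def2-SVP, and partner B offers the LUMO of partner B at -2.5 eV at B3LYP-D3(BJ)/def2-SVP. The gap from the HOMO of partner A to the LUMO of partner B at B3LYP-D3(BJ)/def2-SVP, 4.1 eV, is smaller than the gap from the HOMO of partner B to the LUMO of partner A at B3LYP-D3(BJ)/def2-SVP, 6.7 eV.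

Now I turn to the two new bonds at the saddle point. The optimised structure has C7-C5 at 2.02 Å at the transition state. The forecast of 2.10 Å for C7-C5 turned out 0.08 Å too long, which counts as a hit. The other new bond stands as C4-C9 at 2.67 Å. The forecast of 2.55 Å for C4-C9 turned out 0.12 Å too short, which counts as a hit. Those bonds finish as C7-C5 at 1.54 Å at the product end of the path and C4-C9 at 1.58 Å.

One question remains, and I need the electrons for it. The charges are IAO charges and the bond orders are of Wiberg's kind, in the IAO basis, at B3LYP-D3(BJ)/def2-SVP. Partner A has given up 0.14 e of charge at the transition state, and partner B has taken up 0.14 e of charge at the transition state. The saddle point carries a C7-C5 bond order of 0.48 at the transition state and a C4-C9 bond order of 0.19. The remaining ring bonds there show a C1-C2 bond order of 1.29 and a C4-C1 bond order of 1.63, along with a C2-C7 bond order of 1.41 and a C9-C5 bond order of 1.39. C7-C5 stands at 48% of its change in bond order, and C4-C9 stands at 20% of its change in bond order. On average the two forming bonds stand at 34% of their change in bond order. The blind forecast that the transition state would be central does not hold: the transition state is early.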